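Start with what hangs on the reacting atoms. The step as drawn is `CC(=O)OC[C:9]#[N+:1][N-:6]/[CH:5]=[N:2]/C>>CC(=O)OC[c:9]1[n:2](C)[cH:5][n:6][n:1]1`. C9 carries a methylene group that leads on to the acetate ester, and C9 is triple-bonded to N1, which bears the formal plus charge. N1 is joined to N6, the atom with the formal minus charge. N6 is joined to C5, a carbon with one hydrogen on it, and C5 is double-bonded to N2, which carries the methyl group. The chain therefore has C9 at one end and N2 at the other.

The product has a five-membered ring. The new bond that closes it is C9-N2. C5-N2 drops to a single bond. N6-C5 rises to a double bond, and C9-N1 drops from a triple to a double bond. The acetate side chain stays on C9, and the methyl group stays on N2.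

The step drawn here, read from left to right, is a ring closure of an N-imidoyl nitrile imine to a 4H-1,2,4-triazole.

For a chemist planning a reaction, the questions are plain. How high is the barrier to this closure? How far does that number move when a different kind of energy is quoted for the same saddle point? And where does the step end up?

To begin with the numbers, unless something else is named, an energy here is an electronic energy at ωB97M-V/def2-TZVP on geometries from B3LYP-D3(BJ)/def2-SVP in the gas phase and a barrier is counted from the reactant at its lowest located minimum. On that footing, the calculation finds a barrier that comes to 3.6 kcal/mol above the reactant at its lowest located minimum, in electronic energy at ωB97M-V/def2-TZVP//B3LYP-D3(BJ)/def2-SVP in the gas phase.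

Now go through the other kinds of energy, one at a time. The next one along is a barrier that comes to 2.9 kcal/mol above the reactant at its lowest located minimum, in electronic energy with zero-point energy at ωB97M-V/def2-TZVP//B3LYP-D3(BJ)/def2-SVP in the gas phase. For comparison, going from electronic energy to electronic energy with zero-point energy at B3LYP-D3(BJ)/def2-SVP in the gas phase moves the barrier, counted from the reactant at its lowest located minimum, by 0.7 kcal/mol: the two values count as about the same.

The enthalpy of activation is the difference in heat content between the saddle point and the reactant. For this closure the enthalpy picture is a barrier that comes to 2.5 kcal/mol above the reactant at its lowest located minimum, in enthalpy at ωB97M-V/def2-TZVP//B3LYP-D3(BJ)/def2-SVP in the gas phase.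

Free energy is the kind I plan with, and the harmonic treatment gives a barrier that comes to 3.4 kcal/mol above the reactant at its lowest located minimum, in free energy (harmonic, 1 atm) at ωB97M-V/def2-TZVP//B3LYP-D3(BJ)/def2-SVP in the gas phase. The low modes come next, and handling them after Grimme gives a barrier that comes to 3.3 kcal/mol above the reactant at its lowest located minimum, in free energy (low modes after Grimme, 1 atm) at ωB97M-V/def2-TZVP//B3LYP-D3(BJ)/def2-SVP in the gas phase.

The final switch is the standard state. The harmonic treatment then gives a barrier that comes to 3.4 kcal/mol above the reactant at its lowest located minimum, in free energy (harmonic, 1 M) at ωB97M-V/def2-TZVP//B3LYP-D3(BJ)/def2-SVP in the gas phase. The Grimme treatment gives a barrier that comes to 3.3 kcal/mol above the reactant at its lowest located minimum, in free energy (low modes after Grimme, 1 M) at ωB97M-V/def2-TZVP//B3LYP-D3(BJ)/def2-SVP in the gas phase.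

That leaves the destination of the step. The closure has a reaction energy of -58.2 kcal/mol between the minima at the two ends of the path, in electronic energy at B3LYP-D3(BJ)/def2-SVP in the gas phase. It also has a reaction energy of -66.2 kcal/mol between the minima at the two ends of the path, in electronic energy at ωB97M-V/def2-TZVP//B3LYP-D3(BJ)/def2-SVP in the gas phase.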